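Reading the groups off the drawing `C/[N+:5]([CH2-:8])=[CH:2]/C#N.C[C:9]#[C:7]C#N>>C[N:5]1[CH2:8][C:9](C)=[C:7](C#N)[C@H:2]1C#N`: a cyano group sits on C2 and another on C7, methyl groups sit on N5 and C9, and C8 carries nothing but its two hydrogens. The step drawn here, read from left to right, is a 1,3-dipolar cycloaddition of an azomethine ylide to an alkyne.

Now each molecule on its own. In the ylide `C/[N+:5]([CH2-:8])=[CH:2]/C#N` the reacting chain runs C2, N5, C8. N5 bears the formal plus charge and a double bond to C2, and C2 also holds one hydrogen beside its cyano group. C8 is the methylene end, singly bonded to N5, and it bears the formal minus charge. The alkyne `C[C:9]#[C:7]C#N` is a chain of four carbons ending in a nitrogen, with two triple bonds. The one that reacts joins C7 and C9, and neither of these carbons has a hydrogen. The other triple bond belongs to the cyano group on C7 and is the same on both sides of the arrow.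

Two bonds form, C2-C7 and C8-C9, and none breaks as drawn. The cyano-bearing end of the ylide therefore meets the cyano-bearing alkyne carbon, and the methylene end meets the methyl-bearing alkyne carbon. C7-C9 drops to a double bond, and C2-N5 to a single bond.

The product is a five-membered ring with one nitrogen in it, and both formal charges are gone. C2 is now a saturated stereocentre carrying its hydrogen and cyano group, C8 is a ring methylene, and the ring double bond has cyano on C7 and methyl on C9.

On geometries from B3LYP-D3(BJ)/def2-SVP throughout: electronic energies in the gas phase, with barriers from the complex of the two partners. Counted from the separated molecules this step's barrier at B3LYP-D3(BJ)/def2-SVP is 0.1 kcal/mol: the two first bind to a complex 11.5 kcal/mol below them, and it is from that complex that the climb to the saddle point starts; so the barriers here count from it. The depth of the complex is no sharp number here: in a double-zeta basis close partners borrow each other's basis functions, and that lowers both the complex and the transition state by a few kcal/mol against the separated molecules. At B3LYP-D3(BJ)/def2-SVP this step's barrier is 11.6 kcal/mol, at ωB97M-V/def2-TZVP 12.4 kcal/mol: a move by +0.8 kcal/mol. Eight of ten of the 137 steps of its class computed alike show a move between 0.0 kcal/mol and +1.7 kcal/mol, with a median of +1.1 kcal/mol: this step lies inside that span. In eight of ten or more of these steps the class's median, added to the barrier at B3LYP-D3(BJ)/def2-SVP, gave the barrier at ωB97M-V/def2-TZVP to within 1.1 kcal/mol: on a next step of the class computed alike allow for that much. This step's own sum, 12.7 kcal/mol, misses its barrier at ωB97M-V/def2-TZVP by 0.3 kcal/mol: within the allowance; taken as it is, the barrier at B3LYP-D3(BJ)/def2-SVP misses that at ωB97M-V/def2-TZVP by 0.8 kcal/mol; this step is one of the 137 steps counted.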